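Question: for the ring opening `N[C:9]1(N)[NH:8][CH2:4][CH2:5]1>>N[C:9](N)=[NH:8].[CH2:4]=[CH2:5]`, which bonds change, how far has each come at the saddle point, and how high is the barrier?

The reactant `N[C:9]1(N)[NH:8][CH2:4][CH2:5]1` is a four-membered ring made of C9, N8, C4 and C5. C9 carries two amino groups outside the ring and is bonded inside the ring to the nitrogen N8 and to the methylene carbon C5. N8 bears one hydrogen and is bonded to the other methylene carbon, C4. The products are `N[C:9](N)=[NH:8]` and `[CH2:4]=[CH2:5]`. Two ring bonds have to go: C9-C5 breaks, and C4-N8 breaks. The two ring bonds that remain are drawn single in the reactant and double in the products: C9-N8 rises to a double bond, and C5-C4 rises to a double bond. The reacting atoms are the four ring atoms themselves.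

What would one expect from these structures alone? The forecaster reasoned that an evenly shared cleavage of both bonds should be disfavoured in a four-membered ring, so that one bond should be clearly further along than the other. The forecaster argued that stretching C9-C5 would put positive character on C9, and that this charge would be shared over three nitrogen atoms. It reasoned that stretching C4-N8 would put negative character on N8 and positive character on a plain methylene carbon, which it thought would have no such support. The forecaster therefore expected C9-C5 to be the more advanced bond, with a large separation there, and expected C4-N8 to be stretched by a smaller amount. For the barrier, the forecaster thought that the small ring and the three nitrogen atoms should reduce the cost, but that much of a carbon-carbon bond would be given up without compensation from the second bond.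

Now the geometry of the saddle point. The calculation gives lengths of 2.64 Å for C9-C5 and 1.55 Å for C4-N8 at the transition state. For the carbon-carbon separation, the forecast of 2.35 Å for C9-C5 came out 0.29 Å too short. For the carbon-nitrogen separation, the forecast of 1.95 Å for C4-N8 came out 0.40 Å too long.

How far has each bond come? A word on the measures used: the bond orders are of Wiberg's kind, in the IAO basis and the charges are IAO charges, at B3LYP-D3(BJ)/def2-SVP on the data set's geometries. On each bond's share, C9-C5 has made 87% of its change in bond order at the transition state, and C4-N8 has made 17% of its change in bond order. On which bond is further along: the blind forecast that C9-C5 would be further along than C4-N8 at the transition state holds: at the transition state, C9-C5 is further along than C4-N8. For the other two ring bonds the calculation gives a C9-N8 bond order of 1.29 at the transition state and a C5-C4 bond order of 1.13. Where does the charge sit across the opened bond? The calculation gives a charge of 0.45 e on C9 and a charge of -0.76 e on C5. Averaged over both cleavages, the two breaking bonds have made 52% of their change in bond order on average, and the transition state is central.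

Only now the energies. For these, the level is B3LYP-D3/TZVP in the gas phase and the energies are given in electronic energy, unless something else is named; a barrier is counted from the reactant as the data set optimised it on its own. The energies are the RGD1 data set's own, at B3LYP-D3/TZVP; the set assigned the saddle point to this reaction with a trained classifier and reports no path followed from it at a DFT level; bond orders and charges are ours, at B3LYP-D3(BJ)/def2-SVP on the data set's geometries. The calculation gives a barrier of 47.9 kcal/mol in electronic energy at B3LYP-D3/TZVP in the gas phase (above the reactant as the data set optimised it on its own). Held against that number, the blind forecast of 40.0 kcal/mol for the barrier in electronic energy at B3LYP-D3/TZVP in the gas phase (above the reactant as the data set optimised it on its own) came out 7.9 kcal/mol too low. For the two sides, the calculation gives a reaction energy of -6.5 kcal/mol in electronic energy at B3LYP-D3/TZVP in the gas phase (between the molecules of the two sides, each as the data set optimised it on its own). For the back reaction, which closes the ring again, it gives a 54.4 kcal/mol reverse barrier in electronic energy at B3LYP-D3/TZVP in the gas phase (above the separate products, each as the data set optimised it on its own).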